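Let us start from the bonds that change, with the whole step on the board: `O[C:3]1(O)[C:4](=[O:6])[CH:1]=[CH:7][NH:8]1>>O[C:3]1(O)[CH:7]([CH:1]=[C:4]=[O:6])[NH:8]1`. On the left we have a five-membered ring holding a ketone, an alkene, an amine nitrogen and a carbon that bears two hydroxyl groups. On the right we have a three-membered ring with a ketene side chain. As drawn, C3-C7 forms and C3-C4 breaks.

Reactant end of the path, transition state, product end: in that order, the labelled atoms' IAO charges, at B3LYP-D3(BJ)/def2-SVP, in e: C3 0.45, 0.38, 0.46; C4 0.31, 0.38, 0.45; C1 -0.30, -0.32, -0.38; C7 0.04, 0.06, -0.04; N8 -0.30, -0.36, -0.44; O6 -0.44, -0.34, -0.26. O6 is the oxygen of the ring ketone on the left and the terminal oxygen of the ketene on the right, and among the labelled atoms O6 has become more positive by 0.10 e on the way to the transition state, more than any other. O6 sits next to the C3-C4 bond, bonded to its C4 end.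

Bond by bond, the Wiberg order (IAO basis, at B3LYP-D3(BJ)/def2-SVP) at the reactant end of the path, the transition state, the product end: C3-C7 0.01, 0.46, 0.91; C3-C4 0.88, 0.23, 0.02; C4-C1 1.15, 1.56, 1.68; C4-O6 1.73, 1.88, 2.07; C7-C1 1.58, 1.16, 1.01; N8-C7 1.26, 1.05, 0.94. C3 is the carbon with the two hydroxyl groups, C4 is the carbonyl carbon beside it in the ring, and C7 is the alkene carbon attached to the nitrogen. The computed orders show that at the transition state C3-C4, which breaks, has gone through 75% of its change in bond order, the most among the bonds that form or break, and C3-C7, which forms, through 50%, the least. A synchronicity of 1 would mean that the bonds that form or break (C3-C7 and C3-C4) have all gone through the same share of their change in bond order at the transition state; it is 0.80, and the bonds that only change their order are not counted in it. The transition state has a single imaginary frequency of 683i cm-1; of the stretching of the two forming and breaking bonds in that mode C3-C4 makes up the largest share, 63%. For this exchange of partners at the dihydroxy carbon C3, the calculation gives a barrier of 88.1 kcal/mol in electronic energy above the minimum at the reactant end of the path at ωB97M-V/def2-TZVP//B3LYP-D3(BJ)/def2-SVP in the gas phase.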